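The forecaster could see the structures, the bonds that change, the level and the medium; it could see no number of the calculation. The step before it was this: `Cc1c(C)c2c(cc(Nc3c(c[c:2]([cH:8][cH:7]3)OC)OC)c(C)c2)s1.[CH3:3]>>c1(c(C)c2cc(C)c(NC3C(=C[C:2](OC)[C@@H:8]([CH3:3])[CH:7]=3)OC)cc2s1)C`.

The substrate has a ring in which C8 carries a hydrogen and is bonded to C2 and C7, and C2 bears a methoxy group. The methyl radical brings C3. In the product C8 carries C3 as well as its hydrogen, and the new bond is C8-C3. In kind, the step is an addition of a small carbon radical to a ring carbon of a six-membered aromatic ring.

How high should the barrier be? The forecaster expected a clearly exothermic step with an early transition state. It reasoned that the barrier would come mainly from starting to disrupt the pi system of the ring. The forecaster pictured methyl as a reactive, nearly neutral radical. It reasoned that the unpaired electron of the adduct would spread over C2, C7 and the para carbon. It thought that both methoxy groups would offer slight stabilisation through their oxygen lone pairs. The forecaster judged that an electron-rich ring would give the slightly nucleophilic methyl no polar advantage. It expected this to cancel part of the benefit of delocalisation. It expected a barrier slightly under that of methyl adding to plain benzene.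

How long should the forming bond be at the saddle point? Since the transition state should be early, the forecaster expected C8-C3 to stay long, beyond its final length.

Now the energies. For all of them, the scale is gas-phase electronic energy, from the separated molecules. The source of energies and coordinates is OrbMol v2, a neural network potential. The computation finds a 9.3 kcal/mol barrier. The blind forecast of 7.0 kcal/mol for the barrier turned out 2.3 kcal/mol too low. The barrier comes from one initial conformer.

What does the step yield overall? The computed energies give a reaction energy of -15.3 kcal/mol, between the isolated, relaxed molecules of the two sides.

What of the two ring bonds at C8? The reactant has C2-C8 of length 1.38 Å at the path's reactant end and a C8-C7 distance of 1.40 Å at the start of the path. The transition state shows a C2-C8 distance of 1.41 Å at the transition state and a C8-C7 distance of 1.42 Å at the saddle. The optimised product has a C2-C8 distance of 1.50 Å at the product end of the path and a C8-C7 distance of 1.50 Å at the product end of the path.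

And the new bond? The product shows C8-C3 measuring 1.55 Å at the product end. The transition state has C8-C3 at 2.16 Å at the saddle. The forecast of 2.30 Å for C8-C3 lay 0.14 Å too long. The potential was built to copy ωB97M-V with def2-TZVPD. One shift fitted to DFT on similar steps raised the energy of the separated reactants by four tenths of a kcal/mol.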